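`COC(=O)C[C:5](C)([CH3:2])[Se@:1](C)=[O:9]>>COC(=O)C[C:5](C)=[CH2:2].C[Se:1][OH:9]`

`C[Se@:1](=[O:9])[C:5](C)(Cc1c(F)c(F)c(F)c(F)c1F)[CH3:2]>>C[Se:1][OH:9].C[C:5](Cc1c(F)c(F)c(F)c(F)c1F)=[CH2:2]`

Read from left to right, both reactions drawn here are of one class: each is a selenoxide syn elimination.

One group is all that differs between the two drawings: the methoxycarbonyl member carries a methyl ester, and the pentafluorophenyl member carries a benzene ring with five fluorines on it. The rest of the two starting molecules is drawn alike. Each is a selenoxide, with a methyl group on Se1 and O9 double-bonded to Se1. The third bond from Se1 runs to C5, a carbon with no hydrogen on it. C5 holds a plain methyl group, the methyl carbon C2 and a methylene carbon. That methylene carbon holds the changed group. The group stands further off from the reacting atoms: one carbon lies between it and C5, and it is on no atom that gains or loses a bond.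

H2 is one of the hydrogens on C2. In the same step, for both members, H2-O9 forms, H2-C2 breaks and C5-Se1 breaks. C2-C5 rises to a double bond.

Each reaction gives two products. One is common to both members: a small selenium compound in which Se1 keeps its methyl group and holds O9 by a single bond, with the former H2 on O9. The other is an alkene with C2 as its methylene end. C5 still holds the plain methyl group and the methylene carbon, with the ester intact in the methoxycarbonyl member and the ring intact in the pentafluorophenyl member.

A barrier means, for both members, the height above the reactant at its lowest located minimum; electronic energy and the gas phase apply to every barrier here; which barrier is the lower is said only for gaps over 1.0 kcal/mol; both levels use one set of geometries, optimised at B3LYP-D3(BJ)/def2-SVP.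

At B3LYP-D3(BJ)/def2-SVP, the methoxycarbonyl member has a barrier of 16.6 kcal/mol and the pentafluorophenyl member one of 18.4 kcal/mol; the methoxycarbonyl member's is the lower by 1.8 kcal/mol.

The methoxycarbonyl member comes to a barrier of 19.7 kcal/mol at B3LYP-D3(BJ)/def2-TZVP, the pentafluorophenyl member to one of 19.8 kcal/mol; the gap, 0.1 kcal/mol, is too close to call.

The barriers move by +3.1 kcal/mol for the methoxycarbonyl member and by +1.4 kcal/mol for the pentafluorophenyl member between B3LYP-D3(BJ)/def2-SVP and B3LYP-D3(BJ)/def2-TZVP; the gap between the two, counted as the pentafluorophenyl member's barrier less the methoxycarbonyl member's, changes from +1.8 kcal/mol to +0.1 kcal/mol, by 1.7 kcal/mol.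

For the 76 pairs counted in this class, which 74 reactions make up, the sizes of the moves have these medians: 2.5 kcal/mol for a barrier, 0.6 kcal/mol for a gap; for eight of ten gaps the move is 1.2 kcal/mol or less; where the gap is called at B3LYP-D3(BJ)/def2-SVP, in 50 pairs, the order holds at B3LYP-D3(BJ)/def2-TZVP in 37, turns in none and is too close to call in 13; the class's count takes in this pair too.

Where a further pair of the class comes in, the gap at B3LYP-D3(BJ)/def2-TZVP is estimated as the gap at B3LYP-D3(BJ)/def2-SVP, plus or minus 1.2 kcal/mol in eight cases of ten; a barrier by itself moves by 2.5 kcal/mol in the median, at least twice as far as a gap (0.6 kcal/mol); none of these numbers says how accurate either level is.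

This pair's own move of the gap, 1.7 kcal/mol, lies beyond the 1.2 kcal/mol that covers eight cases of ten; the pair's order, called at B3LYP-D3(BJ)/def2-SVP, comes too close to call at B3LYP-D3(BJ)/def2-TZVP.

How often such an estimate holds was counted on some computed cases of the class; for further cases it may hold less often.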